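`Cl[C:3]#[N+:1][N-:7]c1ccccc1.O=[N+]([O-])[CH:4]=[CH2:5]`

Both reactions start from the same molecule, `Cl[C:3]#[N+:1][N-:7]c1ccccc1`, with chlorine on C3, N1 in the middle and the phenyl ring on N7. Both also take an alkene with a methylene end at C5 and one group on C4. The drawn changes match as well: C3-C5 forms, N7-C4 forms, C3-N1 drops to a double bond, and C5-C4 drops to a single bond. Each product is a five-membered ring of C3, N1, N7, C4 and C5, with chlorine on C3 and phenyl on N7.

The one thing changed is the group on C4. One alkene is `O=[N+]([O-])[CH:4]=[CH2:5]`, the nitro member; the other is `C[CH:4]=[CH2:5]`, the methyl member. The group sits directly on an atom that gains a bond, N7-C4, and the neighbouring C5 takes the other new bond, C3-C5.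

Three things are worth asking before any number. What does swapping methyl for nitro do to the barrier? What do the transition states look like with each group? And where does the charge sit on the reacting carbons?

Unless something else is named, an energy here is an electronic energy at ωB97M-V/def2-TZVP on geometries from B3LYP-D3(BJ)/def2-SVP in the gas phase, and a barrier is counted from the separated molecules. In the calculation, from the methyl member to the nitro member the barrier in electronic energy above the separated molecules at ωB97M-V/def2-TZVP//B3LYP-D3(BJ)/def2-SVP in the gas phase goes down by 6.9 kcal/mol, from 3.4 kcal/mol to -3.5 kcal/mol.

Now the transition states, with a word on terms: by bond order is meant the Wiberg bond order in the IAO basis, by charge the IAO charge, at B3LYP-D3(BJ)/def2-SVP. Along the path, the transition state is early in both members. How far have C3-C5 and N7-C4 come, taken as a pair? The mean share of their change in bond order that the two forming bonds have made at the transition state of the nitro member, 10%, is smaller than that at the transition state of the methyl member, 17%. How evenly do those two bonds change? The synchronicity at the transition state of the methyl member, 0.83, is larger than that at the transition state of the nitro member, 0.59.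

C3 is one end of the new bond to C5. At that carbon, the charge on C3 at the transition state of the methyl member, -0.06 e, and that at the transition state of the nitro member, -0.08 e, are about the same.

And where does the step end? The reaction energy in electronic energy between the separate, relaxed molecules of the two sides at ωB97M-V/def2-TZVP//B3LYP-D3(BJ)/def2-SVP in the gas phase for the methyl member, -77.1 kcal/mol, and that for the nitro member, -78.1 kcal/mol, are about the same. Here is a second pair of barriers to set beside the pair already given: the barrier in electronic energy above the separated molecules at B3LYP-D3(BJ)/def2-SVP in the gas phase for the methyl member, -0.7 kcal/mol, is higher than that for the nitro member, -8.3 kcal/mol.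

That leaves the methylene carbon of the alkene, right next to the changed group. At C5, the charge on C5 at the transition state of the methyl member, -0.30 e, is more negative than that at the transition state of the nitro member, -0.25 e. Does the charge on C5 at the transition state go along with the barrier in this pair?

In this pair the lower barrier in electronic energy above the separated molecules at ωB97M-V/def2-TZVP//B3LYP-D3(BJ)/def2-SVP in the gas phase goes with the less negative charge on C5 at the transition state.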